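`C[N:7]1[C:5](=[O:8])[C:9](=O)[C:4](Cl)=[C:1]1Cl`

Note to self: read the drawing before anything else. N7 carries a methyl group and stands in the ring between C5 and C1. C5 carries O8 as a carbonyl oxygen, and right next to it C9 carries a second carbonyl oxygen. C4 and C1 are the two ring carbons with a chlorine each, joined by the ring's double bond, and C4 is also bonded to C9. So C5 sits between the nitrogen and the second carbonyl carbon. The step as drawn: `C[N:7]1[C:5](=[O:8])[C:9](=O)[C:4](Cl)=[C:1]1Cl>>C/[N:7]=[C:1](\Cl)[C:4](Cl)=[C:9]=O.[C-:5]#[O+:8]`. The step drawn here, read from left to right, is a loss of carbon monoxide from a pyrrole-2,3-dione to an imidoylketene.

Two bonds break, N7-C5 and C5-C9, and C5 leaves with O8 attached. On the atoms that stay, N7-C1 rises to a double bond, C9-C4 rises to a double bond and C4-C1 drops to a single bond; on those that leave, C5-O8 rises to a triple bond.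

From the structures alone, the two bonds to C5 would look different. The forecaster reasoned that C5-C9 would be weak as a link between two carbonyl carbons. It thought that growing ketene character at C9 would help that bond break. The forecaster argued that N7-C5 would be an amide bond strengthened by the nitrogen lone pair. That same lone pair was thought to be needed for the new double bond to C1. The forecaster expected C5-C9 to go first, with the carbonyl group hanging on nitrogen for a while. N7-C5 should give way only once the ketene was essentially formed. The forecaster concluded that the path would run in two stages through one transition state. It judged that this transition state would sit midway, with the first bond largely broken and the second still intact. It also judged that the barrier would stay within reach.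

Now the calculation. Energies are given in electronic energy at B3LYP-D3(BJ)/def2-SVP in the gas phase and a barrier is counted from the minimum at the reactant end of the path, unless something else is named. By bond order is meant the Wiberg bond order in the IAO basis.

Start with N7-C5 and C5-C9 at a point on the climb. At 26% of the stretch of the path in which the bonds change, the electronic energy at B3LYP-D3(BJ)/def2-SVP in the gas phase is 30.5 kcal/mol above the minimum at the reactant end of the path, with N7-C5 at 1.77 Å (bond order 0.66), C5-C9 at 1.84 Å (0.66).

Where does the transition state lie? The transition state comes at 59% of the stretch of the path in which the bonds change. The blind forecast that the transition state would be central does not hold: judged by how far the bond changes have come at the transition state, 75% on average (under 40% early, over 60% late), the transition state is late; the per cent of the stretch says where it lies on the way, which is another measure.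

How high is it? The calculation arrives at a barrier that comes to 42.4 kcal/mol in electronic energy above the minimum at the reactant end of the path at ωB97M-V/def2-TZVP//B3LYP-D3(BJ)/def2-SVP in the gas phase. Beside it stands a barrier that comes to 43.5 kcal/mol in electronic energy above the minimum at the reactant end of the path at B3LYP-D3(BJ)/def2-SVP in the gas phase. The blind forecast of 32.0 kcal/mol for the barrier in electronic energy above the minimum at the reactant end of the path at B3LYP-D3(BJ)/def2-SVP in the gas phase was 11.5 kcal/mol too low.

Do the bonds change together or one after the other? The blind forecast that C5-C9 would change before N7-C5 along the path stays open: the calculation does not settle it.

And the shape of the path? The forecast that the path would run in two stages does not hold: the path has a single stage.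

Back to N7-C5 and C5-C9 at one further point. At 74% of the stretch of the path in which the bonds change, the electronic energy at B3LYP-D3(BJ)/def2-SVP in the gas phase is 42.5 kcal/mol above the minimum at the reactant end of the path, with N7-C5 at 2.33 Å (bond order 0.16), C5-C9 at 2.43 Å (0.13).

At 74% of that stretch the path is not yet at its end: the energy there lies 8.6 kcal/mol above the minimum at the product end of the path. The step as a whole carries a reaction energy that comes to 33.9 kcal/mol in electronic energy between the minima at the two ends of the path at B3LYP-D3(BJ)/def2-SVP in the gas phase.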